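Note to self on this one: start from what the forecaster had in hand. It could see the two structures, the bonds that change, the level, the medium and what was asked; it could see no number of the calculation.

The reaction as drawn: `Br[C:8]([CH:3]=[CH2:5])=[CH2:9].Fc1cc(F)cc([CH:6]=[O:7])c1>>Fc1cc(F)cc([C@@H:6]2[CH2:5][CH:3]=[C:8](Br)[CH2:9][O:7]2)c1`. As drawn, from left to right, this step is a hetero-Diels-Alder reaction of a diene with a heterodienophile. Partner A is `[CH2:5]=[CH:3][C:8](=[CH2:9])Br`, which bears C3, C5, C8 and C9, and partner B is `[O:7]=[CH:6]c1cc(F)cc(F)c1`, which bears C6 and O7.

Read the labels slowly. In partner A, C8 carries the bromine and is bonded to both C3 and C9, and C3 is bonded to C5, so C5 and C9 are the two ends of a chain of four carbons. In partner B, C6 is the aldehyde carbon, double-bonded to O7, and it stands on a benzene ring with two fluorine atoms. Two bonds form: C5-C6 and C9-O7. The product ring holds six atoms: C6, C5, C3, C8, C9 and O7. In the drawing, C3-C8 rises to a double bond, while C5-C3, C8-C9 and C6-O7 each drop to a single bond. The bromine stays on C8, and the difluorophenyl ring stays on C6.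

Now the forecast, starting with the barrier. The forecaster reasoned that a carbonyl would be a poor partner for an ordinary diene. It reasoned that conjugation with the ring should deactivate the aryl aldehyde further. The two fluorines should make the carbonyl carbon somewhat more electrophilic, and the forecaster thought that this would help a little. The bromine on C8 should perturb the diene modestly, and it should add little to the diene's nucleophilicity. The forecaster reasoned that both partners would lose translational and rotational freedom, so the free-energy barrier should climb above the electronic one. The forecaster concluded that the free-energy barrier should be high.

Next, the geometry. The forecaster reasoned that attack of a diene terminus on the carbonyl carbon would be the favoured event, so C5-C6 should be the more advanced bond. It reasoned that C9-O7 would lag, because the oxygen should become nucleophilic only as charge shifted. The forecaster pictured both bonds as partly formed, so it concluded that the transition state would sit centrally between reactants and product.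

Over to the calculation. The saddle point carries a single imaginary frequency of 551i cm-1. The path has a single stage.

Now the energies, and for those, here the level is ωB97M-V/def2-TZVP//B3LYP-D3(BJ)/def2-SVP in the gas phase, energies are told in free energy (harmonic, 1 atm) and a barrier is measured from the separated molecules, save where something else is named. The path computed for this step runs through the exo saddle point, though the endo one is lower in energy. Getting partner A into position takes 27.3 kcal/mol of electronic energy to distort partner A into its transition-state shape at B3LYP-D3(BJ)/def2-SVP in the gas phase. Partner B needs 11.5 kcal/mol of electronic energy to distort partner B into its transition-state shape at B3LYP-D3(BJ)/def2-SVP in the gas phase. Against these the calculation sets an electronic interaction energy of -17.1 kcal/mol between the two distorted partners at the transition state at B3LYP-D3(BJ)/def2-SVP in the gas phase. The 27.3 kcal/mol of electronic energy to distort partner A, the 11.5 kcal/mol of electronic energy to distort partner B and the electronic interaction energy of -17.1 kcal/mol between them add up to the barrier of 21.7 kcal/mol in electronic energy above the separated molecules at B3LYP-D3(BJ)/def2-SVP in the gas phase.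

For the step as a whole, the calculation gives a barrier of 41.7 kcal/mol at ωB97M-V/def2-TZVP//B3LYP-D3(BJ)/def2-SVP in the gas phase, in free energy (harmonic, 1 atm), above the separated molecules. The blind forecast of 33.0 kcal/mol for the barrier in free energy (harmonic, 1 atm) above the separated molecules at ωB97M-V/def2-TZVP//B3LYP-D3(BJ)/def2-SVP in the gas phase lies 8.7 kcal/mol under the calculated value. The two sides of the step are separated by a -8.2 kcal/mol reaction energy at ωB97M-V/def2-TZVP//B3LYP-D3(BJ)/def2-SVP in the gas phase, in free energy (harmonic, 1 atm), between the separate, relaxed molecules of the two sides.

On to the ring that closes. Of the two new bonds, the path ends with C5-C6 measuring 1.54 Å at the product end of the path. Going back along the path, the optimised structure has C5-C6 measuring 2.14 Å at the transition state. The forecast of 2.05 Å for C5-C6 is 0.09 Å shorter than the calculated value and counts as a hit. The other new bond comes with C9-O7 measuring 1.41 Å at the product end of the path. The saddle point has C9-O7 measuring 1.93 Å at the transition state. For the carbon-oxygen distance, the forecast of 2.20 Å for C9-O7 is 0.27 Å longer than the calculated value.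

How far have things moved by the saddle point? For that, the bond orders are of Wiberg's kind, in the IAO basis and the charges are IAO charges, at B3LYP-D3(BJ)/def2-SVP. Between the partners, partner A has given up 0.20 e of charge at the transition state, and partner B has taken up 0.20 e of charge at the transition state. One terminus of partner A shows -0.30 e on C9 at the reactant end of the path, then -0.12 e on C9 at the transition state.

The chain of four carbons shows a C3-C8 bond order of 1.41, a C5-C3 bond order of 1.44 and a C8-C9 bond order of 1.40. The carbonyl of partner B shows a C6-O7 bond order of 1.41. The two closing bonds stand at a C5-C6 bond order of 0.42 and a C9-O7 bond order of 0.43. C5-C6 has covered 42% of the way to its product bond order, and C9-O7 has covered 44% of the way to its product bond order. The forecast that C5-C6 would be the more advanced bond does not hold: in bond order the two are about level. The two forming bonds have made 43% of their change in bond order on average. The blind forecast that the transition state would be central holds: this is a central transition state.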